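The forecaster saw the structures, the list of bonds that change, the level and the medium. It saw no number of the calculation: no energy, no length, no bond order. The step as drawn is this one: `C[c:5]1[n:8][n:2][n:6](-c2ccco2)[n:3]1>>C[C:5]#[N+:3][N-:6]c1ccco1.[N:8]#[N:2]`.

As drawn, from left to right, this step is a loss of dinitrogen from a 2,5-disubstituted tetrazole to a nitrile imine.

What can be read off the drawing? The five-membered ring runs C5, N8, N2, N6, N3 and back to C5. A methyl group stands on C5 and a furyl ring on N6. C5-N8 and N6-N2 break, and N2 and N8 leave as dinitrogen. The other product keeps C5, N3 and N6 in an open chain, drawn with a triple bond between C5 and N3, a positive charge on N3 and a negative charge on N6.

What barrier did that drawing suggest? The forecaster reasoned that the ring would give up its stabilization as it opened. It reasoned that the repayment would come only at the end of the climb, from the dinitrogen triple bond and the triple bond between C5 and N3. The forecaster thought the methyl group and the furyl ring would alter that picture only a little. The forecaster judged that the step would need strong heating and that its barrier should match such heating.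

And the two breaking bonds? The forecaster mistook C5-N8 for the weaker of the pair, which in such a tetrazole is the nitrogen-nitrogen bond, and so reasoned that C5-N8 should stretch further at the transition state than N6-N2. It thought that the furyl ring would help N6 hold on through conjugation.

Where on the path should the transition state stand? The forecaster concluded that it would be late, since the step should cost energy overall and the triple bonds of the products should already be forming.

Now the calculation, and energy comes first. Unless something else is named, an energy here is an electronic energy at ωB97M-V/def2-TZVP on geometries from B3LYP-D3(BJ)/def2-SVP in the gas phase, and a barrier is counted from the reactant at its lowest located minimum. For the step as a whole the calculation has a reaction energy in electronic energy between the separate, relaxed molecules of the two sides at ωB97M-V/def2-TZVP//B3LYP-D3(BJ)/def2-SVP in the gas phase that comes to 17.0 kcal/mol. The climb itself appears as a barrier in electronic energy above the reactant at its lowest located minimum at ωB97M-V/def2-TZVP//B3LYP-D3(BJ)/def2-SVP in the gas phase that comes to 41.4 kcal/mol. The blind forecast of 42.0 kcal/mol for the barrier in electronic energy above the reactant at its lowest located minimum at ωB97M-V/def2-TZVP//B3LYP-D3(BJ)/def2-SVP in the gas phase lies 0.6 kcal/mol over the calculated value and counts as a hit.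

How does the route look between the two ends? The path has a single stage.

How long is the carbon-nitrogen bond at the top of the climb? The optimised structures show C5-N8 measuring 1.36 Å at the reactant end of the path and C5-N8 measuring 1.77 Å at the transition state. The forecast of 2.15 Å for C5-N8 is 0.38 Å longer than the calculated value.

The nitrogen-nitrogen bond is the next question. Its two geometries give N6-N2 measuring 1.34 Å at the reactant end of the path and N6-N2 measuring 2.19 Å at the transition state. The forecast of 2.02 Å for N6-N2 is 0.17 Å shorter than the calculated value. The guess that C5-N8 would stretch further than N6-N2 does not hold.

What do the atoms of the departing dinitrogen and the atom left behind carry? Here the language of charges and bond orders needs fixing: the charges are IAO charges and the bond orders are of Wiberg's kind, in the IAO basis, at B3LYP-D3(BJ)/def2-SVP. The atom that keeps the furyl ring has a charge of 0.14 e on N6 at the reactant end of the path and a charge of -0.19 e on N6 at the transition state. The inner atom of the departing pair has a charge of -0.10 e on N2 at the reactant end of the path and a charge of -0.04 e on N2 at the transition state. Its partner has a charge of -0.21 e on N8 at the reactant end of the path and a charge of -0.06 e on N8 at the transition state.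

How far have the bonds come at the top? The two bonds on their way to triple bonds show a bond order of 1.93 for C5-N3 and a bond order of 2.50 for N2-N8. The bond order of C5-N8 at the transition state, 0.55, is larger than that of N6-N2, 0.30. C5-N8 has covered 59% of the way to its product bond order at the transition state, and N6-N2 has covered 76% of the way to its product bond order. Along the path C5-N8 lags behind N6-N2. The two breaking bonds have made 67% of their change in bond order on average at the transition state.

As to the place of the transition state on the path, the blind forecast that the transition state would be late holds: the saddle point is late.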